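In `C/[N:6]=[CH:2]/[CH:8]=[CH:1]\[O:7][C:9](=O)c1ccccc1Cl>>C[N:6](/[CH:2]=[CH:8]\[CH:1]=[O:7])[C:9](=O)c1ccccc1Cl` two bonds have to change at the carbonyl carbon C9: N6-C9 forms and O7-C9 breaks. The reactant is an open chain with an enol ester at one end and an imine at the other. Nitrogen N6 carries a methyl group and is double-bonded to C2; C2 bears one hydrogen and is joined by a single bond to C8; C8 and C1 share a carbon-carbon double bond, each with one hydrogen; C1 is bound to the ester oxygen O7. O7 is bound in turn to C9, which carries its own carbonyl oxygen and a benzene ring, and that ring has a chlorine atom on the carbon next to the one bonded to C9. In the same step, N6-C2 drops to a single bond, C2-C8 rises to a double bond, C8-C1 drops to a single bond, and C1-O7 rises to a double bond. The product is an amide and an aldehyde in one molecule: N6 now bears C9, and O7 is the carbonyl oxygen of an aldehyde at C1.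

The numbers of 36 reactions of our own computing, each, as drawn, a 1,5-shift of an acyl group from oxygen to nitrogen, stand together on a card (a summary in numbers, counted over reactions of one class) of this reaction's class; without exception they start from a 3-(methylimino)prop-1-enyl carboxylate, carbonate, carbamate or thiocarbonate, a 3-(methylimino)prop-1-enyl acetate with a group at position 2, a 3-iminoprop-1-enyl acetate with a carbon group other than methyl on nitrogen, or a 3-(methylimino)prop-1-enyl carboxylate with methyl at position 1 (the carbon that bears oxygen) and a carbon group at position 3 (the imine carbon). At ωB97M-V/def2-TZVP//B3LYP-D3(BJ)/def2-SVP in the gas phase, all energies are electronic; a barrier counts from the minimum at the reactant end of the path. The barriers on the card centre on a median of 10.2 kcal/mol and, for eight of ten, stay between 7.3 kcal/mol and 15.5 kcal/mol. Tried on its own members, each left out in turn, the median of the others misses the calculated barrier by 2.1 kcal/mol on the mean; 58% of these estimates lie within two kcal/mol. For this reaction the estimate, the median of the other members, is 10.3 kcal/mol. 6.5 kcal/mol is the barrier from this reaction's own calculation. Of the card's barriers eight in ten fill a range, and this one lies under its lower end. At 3.8 kcal/mol too high, the estimate's miss is larger than the card's mean error of 2.1 kcal/mol. At the saddle point, in eight of ten of the card's reactions N6-C9 measures between 1.83 Å and 1.88 Å; the card's estimate is 1.84 Å, the calculated length 1.88 Å; in eight of ten of the card's reactions O7-C9 measures between 1.50 Å and 1.60 Å; the card's estimate is 1.55 Å, the calculated length 1.50 Å.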